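At the reactant end of the path stands `C/[N:6]=[C:4](/O)[C:5](N)=[CH2:3]`, an open chain in which no bond has yet started to change. The chain that matters has four atoms. C3 is a terminal methylene carbon, drawn with a double bond to C5. C5 carries an amino group and is drawn with a single bond to C4. C4 carries a hydroxyl group and is drawn with a double bond to N6, and N6 bears a methyl group. The product `C[N:6]1[CH2:3][C:5](N)=[C:4]1O` holds the same four atoms in a ring of four members.

Reading the two drawings side by side gives the list of changes. C3-N6 forms, and this is the one new bond. C5-C3 drops to a single bond. C4-C5 rises to a double bond. C4-N6 drops to a single bond. Nothing is split off and no atom migrates, so the step is a ring closure of one molecule onto itself, and the reacting atoms form a ring of four atoms at the transition state.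

Three questions are open. How high is the barrier of this closure? Where on the path does the transition state lie? How far has the new bond come at each place where the path is inspected? The distance between the two chain ends, C3 and N6, is the quantity to watch throughout.

Two conventions are needed for the answers. For the bonding, the bond orders are of Wiberg's kind, in the IAO basis. For the energies, what follows is electronic energy at B3LYP-D3(BJ)/def2-SVP in the gas phase wherever nothing else is named, with each barrier counted from the minimum at the reactant end of the path.

The chain ends are inspected at a place near the start of the stretch. The calculation gives that at 24% of the stretch of the path in which the bonds change the electronic energy at B3LYP-D3(BJ)/def2-SVP in the gas phase is 48.0 kcal/mol above the minimum at the reactant end of the path, with C3-N6 at 2.36 Å (bond order 0.18).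

The next thing to look for is the place at which the new bond stands midway between absent and complete. According to the calculation, C3-N6 is half changed at 52% of the stretch of the path in which the bonds change.

Then comes the top of the profile. In the calculation the transition state comes at 57% of that stretch, and judged by how far the bond changes have come, the transition state is central. Does an intermediate interrupt the path between the open chain and the ring? On this the calculation finds that the path has a single stage.

The height of the top is the next question. The calculation gives a barrier of 64.8 kcal/mol in electronic energy above the minimum at the reactant end of the path at B3LYP-D3(BJ)/def2-SVP in the gas phase. With the same geometries, a second functional and basis give a barrier of 65.4 kcal/mol in electronic energy above the minimum at the reactant end of the path at ωB97M-V/def2-TZVP//B3LYP-D3(BJ)/def2-SVP in the gas phase.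

What remains is the product side, where the ring is all but closed and the separation of C3 and N6 is again the thing to read. The calculation gives that at 98% of the stretch of the path in which the bonds change the electronic energy at B3LYP-D3(BJ)/def2-SVP in the gas phase is 44.1 kcal/mol above the minimum at the reactant end of the path, with C3-N6 at 1.68 Å (bond order 0.90).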